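`N#C[C:2]1=[C:4](c2ccc(F)cc2)[C@H:8]2O[C@@H:3]1[CH:1]=[CH:9]2`

Two bonds have to be broken in this step, C8-C9 and C3-C1, and no bond is made between atoms that stand apart in the reactant: `N#C[C:2]1=[C:4](c2ccc(F)cc2)[C@H:8]2O[C@@H:3]1[CH:1]=[CH:9]2>>N#C[c:2]1[c:4](-c2ccc(F)cc2)[cH:8]o[cH:3]1.[CH:9]#[CH:1]`. As drawn, from left to right, this step is a retro-Diels-Alder loss of an alkyne from a 7-oxanorbornadiene to a furan. The reactant is a single bicyclic molecule, a six-membered carbocycle spanned by one oxygen atom. C3 and C8 are its bridgehead carbons, and each of them bears one hydrogen. Its two carbon-carbon double bonds are C4-C2 and C1-C9, and they lie on opposite sides of the carbocycle. C1 and C9 carry one hydrogen each and no other group. C2 carries the cyano group and is bonded to the bridgehead C3. C4 carries the para-fluorophenyl group and is bonded to the bridgehead C8. The product side holds two molecules. One is ethyne, made of C1, C9 and their hydrogens, and in it C1-C9 rises to a triple bond. The other is the substituted furan, with a ring of five atoms and both groups on neighbouring ring carbons. It is built from C2, C3, C4, C8 and the oxygen atom. In the furan as drawn, C8-C4 rises to a double bond, C2-C3 rises to a double bond, and C4-C2 drops to a single bond. In this class one molecule becomes two; the level is B3LYP-D3(BJ)/def2-SVP in the gas phase, for geometries and harmonic frequencies too; both reaction energies are taken between the separate, relaxed molecules of the two sides, the reactant side's energy being taken off the product side's. The correction of this step is -4.4 kcal/mol: its reaction energy is 19.9 kcal/mol in electronic energy and 15.5 kcal/mol with zero-point energy. The correction is a change in zero-point energy, the energy that every vibration keeps even at absolute zero: one molecule ends as two, so some vibrations have turned into free motion, and the product side holds less zero-point energy. For the 8,144 computed steps of whatever class in which one molecule becomes two, the largest with 24 non-hydrogen atoms, the corrections have their median at -3.8 kcal/mol; -5.0 kcal/mol to -2.4 kcal/mol holds four in five; so a step of no known class is estimated by its electronic reaction energy less 3.8 kcal/mol, with 1.4 kcal/mol as the margin. -3.8 kcal/mol is the median correction of 242 counted steps of this one class; four in five of them lie from -4.4 kcal/mol to -3.0 kcal/mol; the step told here stands at the lower end of that range. On a further step of the class the estimate of the reaction energy with zero-point energy is its electronic reaction energy less 3.8 kcal/mol, give or take 0.8 kcal/mol, as far as that range reaches from the median; neither margin says how accurate a reaction energy is at this level: each measures the spread of the correction. Worked on this step, the rule by the count of molecules gives 16.1 kcal/mol; computed: 15.5 kcal/mol; 0.6 kcal/mol apart, inside the count's margin of 1.4 kcal/mol. With the class known, 19.9 kcal/mol less 3.8 kcal/mol comes to 16.1 kcal/mol, which leaves 0.6 kcal/mol to the computed 15.5 kcal/mol, inside the class's margin of 0.8 kcal/mol; the two estimates are equally close.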